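The ring of atoms in which the bonds change can be read from the labelled reaction: `[CH2:4]=[S+:7][O-:8].C[C:3](C)=[CH:1]c1ccncc1>>C[C:3]1(C)[CH2:4][S:7][O:8][C@@H:1]1c1ccncc1`. The step drawn here, read from left to right, is a 1,3-dipolar cycloaddition of a sulfine (a thiocarbonyl oxide) to an alkene. The sulfine `[CH2:4]=[S+:7][O-:8]` is a chain of three heavy atoms. Its methylene carbon C4 carries two hydrogens and is doubly bonded to S7, which bears the formal positive charge; O8 is singly bonded to S7 and bears the formal negative charge. S7 and O8 carry no further group. The alkene `C[C:3](C)=[CH:1]c1ccncc1` brings two carbons, C3 and C1, joined by a double bond. C3 bears two methyl groups and has no hydrogen. C1 bears one hydrogen and a pyridine ring, attached through the ring carbon opposite the ring nitrogen, which places that aromatic ring directly on a reacting atom.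

Two bonds form between the partners. C4-C3 joins the methylene end of the sulfine to the alkene carbon with the two methyl groups, and O8-C1 joins the oxygen end to the alkene carbon with the pyridine ring. C4-S7 drops to a single bond, and C3-C1 drops to a single bond. S7-O8 is drawn as a single bond on both sides of the reaction. At the saddle point, C4, S7, O8, C1 and C3 form a ring of five reacting atoms, and the transition state is exo.

The product `C[C:3]1(C)[CH2:4][S:7][O:8][C@@H:1]1c1ccncc1` contains a saturated five-membered ring, which runs from C3 through C4, S7, O8 and C1 back to C3. The formal charges of the sulfine are gone from the drawing: S7 is neutral and is bonded to C4 and O8, while O8 links S7 to C1. C4 remains a methylene group, now between C3 and S7. C3 carries four carbon neighbours: its two methyl groups, C4 and C1. C1 carries O8, C3, its hydrogen and the pyridine ring, and it is drawn as a stereocentre with one defined configuration. The two methyl groups and the pyridine ring are drawn unchanged.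

A bond's progress is the share made of its change in Wiberg bond order from end to end of the path; the energies, electronic, in the gas phase, at B3LYP-D3(BJ)/def2-SVP, count from the complex of the two partners. 19.1 kcal/mol up to the saddle point, -35.5 kcal/mol from end to end of the path. At the saddle point C4-C3 measures 2.13 Å (bond order 0.42) and O8-C1 measures 2.37 Å (bond order 0.25). On the mean the two forming bonds have come 34% of their way at the saddle point; the 299 steps of its class computed alike show a median of 37%, eight of ten between 33% and 39%: this step lies at the lower edge of that span, within a point of its end. Halved at the median of their reaction energies, -30.6 kcal/mol, these steps show a median of 36% at the saddle points of the more downhill half and of 38% in the other half: in this class the bonds have come less far at the saddle points of the more downhill steps; this step is of the more downhill half. Three classes, computed alike and ordered by their median reaction energies, each with that median and, behind it, the median of how far the bonds have come at its saddle points: a 1,3-dipolar cycloaddition of an azomethine imine to an alkyne, 57 steps: -58.7 kcal/mol, 24%; this step's class, 299 steps: -30.6 kcal/mol, 37%; a loss of carbon dioxide from a 1,3,4-oxathiazol-2-one to a nitrile sulfide, 44 steps: +8.6 kcal/mol, 62%. Within 4 points of the median of this step's class: there lie eight of ten or more of its steps, and so much a next step of the class has to allow for; less far the more downhill that next step is. Oxidised sulfur needs a larger basis than def2-SVP. On the same geometries the more reliable ωB97M-V/def2-TZVP gives this step a barrier of 27.7 kcal/mol and a reaction energy of -31.0 kcal/mol. At ωB97M-V/def2-TZVP the median reaction energy for this step's class would be about -27 kcal/mol in place of -30.6 kcal/mol. At ωB97M-V/def2-TZVP the median reaction energy for the loss of carbon dioxide from a 1,3,4-oxathiazol-2-one to a nitrile sulfide would be about +18 kcal/mol in place of +8.6 kcal/mol.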